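Look at the two molecules on the board, `C[CH:1](C)[S:5][S@@:4](c1cc(F)cc(F)c1)=[O:9]` and `C[CH:1](C)[S:5][S@@:4](c1ccccc1Cl)=[O:9]`. In each of them you find an isopropyl group on S5, and S5 is bonded to S4. S4 carries O9 and an aryl ring. What is changed? Only that ring: 3,5-difluorophenyl in one member, 2-chlorophenyl in the other. Where does it sit? Directly on S4, a reacting atom, and S4 is also the neighbour of O9. Here is the first member as drawn: `C[CH:1](C)[S:5][S@@:4](c1cc(F)cc(F)c1)=[O:9]>>C[C:1](C)=[S:5].Fc1cc(F)cc([S:4][OH:9])c1`. Read it with me: H1-C1 breaks, H1-O9 forms, S5-S4 breaks, S4-O9 drops to a single bond and C1-S5 rises to a double bond.

What should the ring do? The forecaster reasoned that S4 would receive the electrons of the breaking sulfur-sulfur bond. It argued that withdrawing groups on the ring would stabilise that accumulation and would weaken the sulfur-sulfur bond in the reactant. The same groups should reduce the basicity of O9, and the forecaster expected that opposing effect to count for less. The forecaster judged the two meta fluorines to be a purely inductive withdrawal acting on S4. It thought the ortho chlorine would withdraw too but would also donate weakly. The forecaster concluded that the difluoro ring would be the more withdrawing one, and it expected the 3,5-difluorophenyl member to have the lower barrier by a gap that it put a figure on.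

The level is ωB97M-V/def2-TZVP//B3LYP-D3(BJ)/def2-SVP in the gas phase, the energies are given in electronic energy and a barrier is counted from the reactant at its lowest located minimum, unless something else is named. The blind forecast that the 3,5-difluorophenyl member would have the lower barrier does not hold: the barrier in electronic energy above the reactant at its lowest located minimum at ωB97M-V/def2-TZVP//B3LYP-D3(BJ)/def2-SVP in the gas phase for the 3,5-difluorophenyl member, 29.7 kcal/mol, is higher than that for the 2-chlorophenyl member, 28.3 kcal/mol. Turning to the size of the gap, the blind forecast of 1.2 kcal/mol for the gap by which the 3,5-difluorophenyl member would lie below the other, both barriers taken in electronic energy above the reactant at its lowest located minimum at ωB97M-V/def2-TZVP//B3LYP-D3(BJ)/def2-SVP in the gas phase, came out 2.6 kcal/mol too large. What does the change of ring do to the barrier, then, read from one member to the other? The barrier in electronic energy above the reactant at its lowest located minimum at ωB97M-V/def2-TZVP//B3LYP-D3(BJ)/def2-SVP in the gas phase of the 3,5-difluorophenyl member lies 1.4 kcal/mol above that of the 2-chlorophenyl member.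

Now you open the two transition states. The bond orders are of Wiberg's kind, in the IAO basis, at B3LYP-D3(BJ)/def2-SVP. The ring stands on S4. Start with S5-S4, then ask about H1-O9 at the neighbouring O9, then about H1-C1 at the far end. What do you find? The two members are about the same in the H1-O9 distance, the H1-C1 distance, the S5-S4 distance, the share of its change in bond order that H1-O9 has made, the share of its change in bond order that H1-C1 has made and the share of its change in bond order that S5-S4 has made, all at the transition state. How do the three bonds stand within each member? At the transition state of the 3,5-difluorophenyl member, H1-O9, H1-C1 and S5-S4 are about equally far along, and H1-O9, H1-C1 and S5-S4 are about equally far along at the transition state of the 2-chlorophenyl member. Where on the path does that saddle point lie? The transition state is central in both members.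

And where does the step end? The reaction energy in electronic energy between the separate, relaxed molecules of the two sides at ωB97M-V/def2-TZVP//B3LYP-D3(BJ)/def2-SVP in the gas phase for the 2-chlorophenyl member, 14.9 kcal/mol, and that for the 3,5-difluorophenyl member, 15.6 kcal/mol, are about the same. Finally, you can take a second reading of the two barriers: the barrier in electronic energy above the reactant at its lowest located minimum at B3LYP-D3(BJ)/def2-SVP in the gas phase for the 2-chlorophenyl member, 16.4 kcal/mol, and that for the 3,5-difluorophenyl member, 17.0 kcal/mol, are about the same.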